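The reaction as drawn is `[CH:3]#[N+:2][S-:4].O=C/[CH:1]=[CH:9]/c1ccco1>>O=C[C@H:1]1[S:4][N:2]=[CH:3][C@@H:9]1c1ccco1`.

As drawn, from left to right, this step is a 1,3-dipolar cycloaddition of a nitrile sulfide to an alkene.

The nitrile sulfide is an open chain of three heavy atoms: C3, N2, S4. C3 carries one hydrogen and no other group, and C3-N2 is drawn as a triple bond. N2 stands in the middle with the formal positive charge. S4 stands at the far end with the formal negative charge and carries no other group. The alkene has three parts: an aldehyde group, the double bond C9-C1, and a furan ring. C1 holds the aldehyde group and one hydrogen. C9 holds one hydrogen and the furan ring, attached through the ring carbon next to the furan oxygen. Across C9-C1, the aldehyde group and the furan ring stand trans as drawn.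

The two molecules join end to end. The carbon end of the nitrile sulfide bonds to the alkene carbon that holds the furan ring, and the sulfur end bonds to the alkene carbon that holds the aldehyde group. So C3-C9 forms and S4-C1 forms. C9-C1 drops to a single bond, and C3-N2, triple in the nitrile sulfide, is drawn double in the product. The formal charges on N2 and S4 are gone.

The product has a new five-membered ring of C1, S4, N2, C3 and C9. C1 now bears S4, the aldehyde group and its hydrogen. C9 now bears C3, the furan ring and its hydrogen. Both are drawn as stereocentres.

Both barriers count from the separated molecules, at B3LYP-D3(BJ)/def2-SVP in the gas phase, with geometries and harmonic frequencies of that level; in this class two molecules meet at the saddle point. Added here is the change in zero-point energy, the energy that a molecule's vibrations keep even at absolute zero. This reaction's barrier: 3.0 kcal/mol in electronic energy, 4.3 kcal/mol with zero-point energy; the correction is +1.3 kcal/mol. 491 reactions of the class are counted: their median correction is +1.0 kcal/mol, and four of five run from +0.7 kcal/mol to +1.3 kcal/mol. For a further reaction of the class: its electronic barrier plus 1.0 kcal/mol, margin 0.3 kcal/mol: enough in at least four of five counted reactions. Here: 3.0 kcal/mol plus 1.0 kcal/mol makes 4.0 kcal/mol, against 4.3 kcal/mol computed: 0.3 kcal/mol apart, inside the margin.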